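`O=c1o[cH:1][c:9](-c2ccccc2)[cH:5][cH:2]1.CS[C:8]#[CH:6]>>CS[C:8]1=[CH:6][C@@H:2]2C(=O)O[C@H:1]1[C:9](c1ccccc1)=[CH:5]2`

`O=c1o[cH:1][c:9](-c2ccccc2)[cH:5][cH:2]1.[CH:6]#[CH:8]>>O=C1O[C@H:1]2[C:9](c3ccccc3)=[CH:5][C@@H:2]1[CH:6]=[CH:8]2`

One class holds both reactions shown: taken from left to right as drawn, either one is a Diels-Alder reaction of a 2-pyrone with an alkyne.

One group separates the two reactions: on C8 of the alkyne, the methylthio member carries a methylthio group, bonded through its sulfur, and the hydrogen member carries a hydrogen atom. On the left-hand side of each reaction stand two separate molecules. One is the same in both members: a six-membered pyrone ring with a phenyl group on C9, its ring oxygen bonded to C1 and its carbonyl carbon bonded to C2. The other is the alkyne, with a hydrogen atom on C6. On the right-hand side stands one molecule, a bridged ring system. Two new bonds join the partners: C2-C6 and C1-C8. No link between two atoms is gone from the drawing; the old bonds that change do so in their order. C6-C8 is a triple bond on the left and a double bond on the right. In the pyrone ring, C2-C5 and C9-C1 drop to single bonds, and C5-C9 rises to a double bond. C1 and C2 end up as bridgehead carbons, joined by three two-atom bridges: the ester link, C5-C9 and C6-C8. The changed group sits on C8 on both sides, an atom whose bonds change: on the left C8 belongs to the triple bond, and on the right it holds the double bond to C6 and the new bond to C1, with the group next to the bridgehead C1.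

In the solvent model no structure is relaxed again: reactants and products stand as optimised in the gas phase; for both members the reaction energy is taken between the separate, relaxed molecules of the two sides, right-hand side less left-hand side; reaction energies are ranked with their signs, the more negative being the lower, and not ranked at 1.0 kcal/mol or less apart; the level B3LYP-D3(BJ)/def2-SVP and electronic energy are common to the four reaction energies.

Taken in the gas phase, the reaction energy is -42.3 kcal/mol in the methylthio member's case and -40.3 kcal/mol in the hydrogen member's; the two differ by 2.0 kcal/mol, with the methylthio member the lower.

In a conductor-like polarizable continuum model of toluene, -41.4 kcal/mol is computed as the reaction energy of the methylthio member, -39.1 kcal/mol as that of the hydrogen member: the methylthio member is lower in reaction energy by 2.3 kcal/mol.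

Run the hydrogen member's reaction forwards and the methylthio member's backwards, on paper: the energy of that exchange is the hydrogen member's reaction energy less the methylthio member's.

The methylthio member's reaction energy shifts by +0.9 kcal/mol between the gas phase and the conductor-like model of toluene; the hydrogen member's shifts by +1.2 kcal/mol; the difference was +2.0 kcal/mol and becomes +2.3 kcal/mol: a change of 0.3 kcal/mol.

From 315 reactions of this class 533 pairs were formed and counted: the median shift of a reaction energy is 1.1 kcal/mol in size, the median change of a difference 0.3 kcal/mol; eight in ten differences change by 0.5 kcal/mol or less; 414 pairs can be ranked in the gas phase, and in the conductor-like model of toluene the ranking is unchanged in 395, reversed in none and lost, as too close, in 19; this pair was itself counted.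

In the case of one more pair from this class, no correction is applied: the difference in the gas phase is taken over in the conductor-like model of toluene, and eight times out of ten that misses by 0.5 kcal/mol or less; in 395 of the 414 ranked pairs the lower member stays the same; the 0.3 kcal/mol of a difference compares with 1.1 kcal/mol for a reaction energy on its own: at least double; the accuracy of the continuum model is not what these counts test.

Carried over unchanged, this pair's difference would be off by 0.3 kcal/mol, within the 0.5 kcal/mol allowed; and the methylthio member keeps the lower reaction energy from the gas phase to the conductor-like model of toluene.

How often such an estimate holds was counted on some computed cases of the class; for further cases it may hold less often.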